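`C=C[C:5]#[N+:7][O-:8].COC[C:9](C)=[S:4]`

Five reacting atoms, C5, N7, O8, C9 and S4, make up the ring in which the bonds change, and the whole step for the vinyl member is drawn as `C=C[C:5]#[N+:7][O-:8].COC[C:9](C)=[S:4]>>C=C[C:5]1=[N:7][O:8][C@:9](C)(COC)[S:4]1`. The drawing tells what must happen: C5-S4 and O8-C9 are the two new bonds, C5-N7 goes from a triple to a double bond, and S4-C9 drops to a single bond. It tells nothing of how high the barrier is, or of how the two new bonds share out the work.

Now one group is exchanged. The trifluoromethyl member starts from `[O-:8][N+:7]#[C:5]C(F)(F)F` in place of `C=C[C:5]#[N+:7][O-:8]`, and the partner `COC[C:9](C)=[S:4]` stays as it was. The group that varies sits on C5, directly on an atom that gains a bond, while O8-C9 forms between two atoms that carry neither group. Three things have to be known. Does the exchange touch the barrier at all? Does it reach C5-S4, the bond on the carbon that carries the group? Does it reach O8-C9 as well?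

To the barrier, then. Barriers are counted from the separated molecules; unless something else is named they are given in electronic energy, in the gas phase, at ωB97M-V/def2-TZVP//B3LYP-D3(BJ)/def2-SVP. In the calculation, from the vinyl member to the trifluoromethyl member the barrier in electronic energy above the separated molecules at ωB97M-V/def2-TZVP//B3LYP-D3(BJ)/def2-SVP in the gas phase goes up by 1.4 kcal/mol, from 3.3 kcal/mol to 4.7 kcal/mol.

One number leaves open what has altered at the saddle point, and each new bond has to be looked at on its own. Bond orders are Wiberg bond orders in the IAO basis, at B3LYP-D3(BJ)/def2-SVP. How far has the step come at that point? The transition state is early in both members.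

Take C5-S4, on the carbon that carries the group. In the optimised structures, C5-S4 at the transition state of the vinyl member, 2.49 Å, is longer than that bond at the transition state of the trifluoromethyl member, 2.38 Å. As for bond order, the share of its change in bond order that C5-S4 has made at the transition state of the vinyl member, 25%, and that at the transition state of the trifluoromethyl member, 28%, are about the same.

Next comes O8-C9. Here the computed structures have it that O8-C9 at the transition state of the vinyl member, 2.31 Å, is shorter than that bond at the transition state of the trifluoromethyl member, 2.60 Å. As for bond order, the share of its change in bond order that O8-C9 has made at the transition state of the vinyl member, 22%, is larger than that at the transition state of the trifluoromethyl member, 15%.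

Does either new bond stand out inside the vinyl member? At the transition state of the vinyl member, C5-S4 and O8-C9 are about equally far along.

What of the end of the step, with the ring closed? For the two products, the calculation says that the reaction energy in electronic energy between the separate, relaxed molecules of the two sides at ωB97M-V/def2-TZVP//B3LYP-D3(BJ)/def2-SVP in the gas phase for the vinyl member, -49.6 kcal/mol, is higher than that for the trifluoromethyl member, -53.3 kcal/mol.

Do the barriers look any different in the energies of the method used for the geometries? There, the barrier in electronic energy above the separated molecules at B3LYP-D3(BJ)/def2-SVP in the gas phase for the vinyl member, -0.9 kcal/mol, and that for the trifluoromethyl member, -0.7 kcal/mol, are about the same.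

Does the O8-C9 distance at the transition state go along with the barrier here?

In this pair the lower barrier in electronic energy above the separated molecules at ωB97M-V/def2-TZVP//B3LYP-D3(BJ)/def2-SVP in the gas phase goes with the shorter O8-C9 distance at the transition state.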